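`C[c:7]1[n:2][n:5][cH:11][n:3][n:1]1.CO[C:10]#[C:9]C`

Bonds to make: C7-C9 and C11-C10; bonds to break outright: none, reading off `C[c:7]1[n:2][n:5][cH:11][n:3][n:1]1.CO[C:10]#[C:9]C>>CO[C:10]1=[C:9](C)[C@:7]2(C)[N:2]=[N:5][C@H:11]1[N:3]=[N:1]2`.

The step drawn here, read from left to right, is a Diels-Alder reaction of an azine with an alkyne.

The azine, `C[c:7]1[n:2][n:5][cH:11][n:3][n:1]1`, is a six-membered ring of four nitrogens and two carbons. Its ring sequence from C7 is N2, N5, C11, N3, N1, and back to C7. C7 carries a methyl group and C11 a hydrogen. The alkyne, `C[C:9]#[C:10]OC`, has its triple bond between C9 and C10; C9 carries a methyl group and C10 a methoxy group. The product side is one molecule, `CO[C:10]1=[C:9](C)[C@:7]2(C)[N:2]=[N:5][C@H:11]1[N:3]=[N:1]2`, a bicyclic compound with C7 and C11 as bridgeheads. The new C7-C9 bond links the two methyl-bearing carbons. The new C11-C10 bond links the hydrogen-bearing ring carbon to the methoxy-bearing alkyne carbon. Three two-atom bridges connect C7 and C11: N2-N5, N1-N3 and C9-C10. C7-N1, C7-N2, C11-N3 and C11-N5 each drop to a single bond. N1-N3 and N2-N5 each rise to a double bond. C9-C10, triple in the alkyne, is a double bond in the product.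

Both levels are run on one set of geometries, from B3LYP-D3(BJ)/def2-SVP; the energies are electronic, in the gas phase; reaction energies are differences between the separate, relaxed molecules of the two sides. This step's reaction energy is -43.2 kcal/mol at B3LYP-D3(BJ)/def2-SVP and -38.6 kcal/mol at B3LYP-D3(BJ)/def2-TZVP; the shift is +4.6 kcal/mol. Among the 182 steps counted for this class, the shift has a median of +5.2 kcal/mol, eight of ten from +4.1 kcal/mol to +6.1 kcal/mol; this step is among those counted and lies inside that span. On a further step of the class, the reaction energy at B3LYP-D3(BJ)/def2-TZVP is estimated as the one at B3LYP-D3(BJ)/def2-SVP plus 5.2 kcal/mol, allowing 1.1 kcal/mol, as far as that span reaches from the median; the margin tells how well the one level can stand in for the other in this class, not how accurate either is. For this step the rule yields -43.2 kcal/mol plus 5.2 kcal/mol, that is -38.0 kcal/mol; at B3LYP-D3(BJ)/def2-TZVP the calculation gives -38.6 kcal/mol, a gap of 0.6 kcal/mol, inside the margin; if the 5.2 kcal/mol is left out, the gap comes to 4.6 kcal/mol.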